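Question: what does the barrier of the cycloaddition `CCC(=O)[N-:8][N+:6](C)=[CH2:4].Br[C:3]#[CH:9]>>CCC(=O)[N:8]1[N:6](C)[CH2:4][CH:9]=[C:3]1Br` amount to, and how does the number depend on the level of theory?

Answer. Start with the drawn structures. In `CCC(=O)[N-:8][N+:6](C)=[CH2:4]` the methylene carbon C4 is doubly bonded to the cationic N6, which carries a methyl group. N6 is bonded to the anionic N8, and N8 bears a propanoyl group, its carbonyl carbon directly attached. In `Br[C:3]#[CH:9]` C3 carries the bromine and C9 a hydrogen. C4-C9 forms and N8-C3 forms, and the product `CCC(=O)[N:8]1[C:3](Br)=[CH:9][CH2:4][N:6]1C` contains a five-membered ring with the bromine on the carbon next to N8.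

The forecaster reasoned that the acyl group spreads the negative charge of N8 and stabilises the dipole. It expected this to make the climb harder than for a dipole without such a group. The forecaster judged that bromine would help the alkyne only weakly. For the reaction energy, the forecaster argued that two new sigma bonds would replace two pi bonds, and that the amide conjugation would partly make up for the lost conjugation of the dipole. It expected an alkyne addition to release a great deal of energy.

Before any number, the convention: energies are given in electronic energy at ωB97M-V/def2-TZVP//B3LYP-D3(BJ)/def2-SVP in the gas phase, unless something else is named, and a barrier is counted from the separated molecules. For this saddle point the calculation gives a barrier of 10.9 kcal/mol in electronic energy above the separated molecules at ωB97M-V/def2-TZVP//B3LYP-D3(BJ)/def2-SVP in the gas phase. On the height of the climb, the blind forecast of 17.0 kcal/mol for the barrier in electronic energy above the separated molecules at ωB97M-V/def2-TZVP//B3LYP-D3(BJ)/def2-SVP in the gas phase lies 6.1 kcal/mol over the calculated value. The balance between the two sides is a reaction energy in electronic energy between the separate, relaxed molecules of the two sides at ωB97M-V/def2-TZVP//B3LYP-D3(BJ)/def2-SVP in the gas phase that comes to -64.9 kcal/mol. The blind forecast of -46.0 kcal/mol for the reaction energy in electronic energy between the separate, relaxed molecules of the two sides at ωB97M-V/def2-TZVP//B3LYP-D3(BJ)/def2-SVP in the gas phase lies 18.9 kcal/mol over the calculated value.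

Now the same geometries at other levels: with the saddle point and the minima on both sides kept as optimised at B3LYP-D3(BJ)/def2-SVP, the barrier in electronic energy above the separated molecules in the gas phase comes to 6.5 kcal/mol at B3LYP-D3(BJ)/def2-SVP, 5.3 kcal/mol at B3LYP-D3(BJ)/6-31G(d), 11.9 kcal/mol at M06-2X/def2-TZVP, 8.1 kcal/mol at PBE0-D3(BJ)/def2-TZVP and 10.9 kcal/mol at ωB97M-V/def2-TZVP. Each can be set against the level of the geometry itself. For the other small basis, in electronic energy in the gas phase, the change from B3LYP-D3(BJ)/def2-SVP to B3LYP-D3(BJ)/6-31G(d)//B3LYP-D3(BJ)/def2-SVP lowers the barrier, counted from the separated molecules, by 1.2 kcal/mol. Next, in electronic energy in the gas phase, the change from B3LYP-D3(BJ)/def2-SVP to PBE0-D3(BJ)/def2-TZVP//B3LYP-D3(BJ)/def2-SVP raises the barrier, counted from the separated molecules, by 1.6 kcal/mol. Finally, in electronic energy in the gas phase, the change from B3LYP-D3(BJ)/def2-SVP to M06-2X/def2-TZVP//B3LYP-D3(BJ)/def2-SVP raises the barrier, counted from the separated molecules, by 5.4 kcal/mol.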